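The forecaster thought of the five-membered ring before anything else. The step as drawn is `C[n:2]1[n:9][n:6][c:1](C2CC2)[n:3]1>>C[N-:2][N+:3]#[C:1]C1CC1.[N:9]#[N:6]`. The step drawn here, read from left to right, is a loss of dinitrogen from a 2,5-disubstituted tetrazole to a nitrile imine. The ring of the reactant `C[n:2]1[n:9][n:6][c:1](C2CC2)[n:3]1` holds four nitrogen atoms and one carbon atom. The methyl group stands on N2 and the cyclopropyl group on C1. Going round the ring from N2, the atoms run N9, N6, C1, N3 and back to N2. The bonds that break are C1-N6 and N2-N9, and N9 and N6 leave as dinitrogen, `N#N`. The fragment that stays behind, `C[N-:2][N+:3]#[C:1]C1CC1`, is an open chain of N2, N3 and C1. As drawn, it has a triple bond between N3 and C1, a formal negative charge on N2 and a formal positive charge on N3.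

The forecaster reasoned that opening the ring around the nitrogen pair should be the main cost of the step. The forecaster judged that the methyl group on N2 and the cyclopropyl group on C1 would be too weak to change that picture. The forecaster assumed that C1-N6 would be the longer and weaker bond of the two, but was probably mistaken in calling it the weaker, since an N-N bond is normally weaker than a comparable C-N bond. It reasoned that the cleavage of C1-N6 should let the triple bond between C1 and N3 start to form. The forecaster concluded that C1-N6 should be stretched further at the transition state, and that N2-N9 should trail it. The forecaster argued that the product-like rearrangement of the electrons would be largely present once the ring bonds had stretched that far. It inferred that the transition state should resemble the products and be late.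

For the energies below, energies are given in free energy (harmonic, 1 M) at ωB97M-V/def2-TZVP//B3LYP-D3(BJ)/def2-SVP in the gas phase, unless something else is named, and a barrier is counted from the minimum at the reactant end of the path. The path has a single stage. The transition state has a single imaginary frequency of 415i cm-1. The climb comes out as a barrier of 46.4 kcal/mol in free energy (harmonic, 1 M) above the minimum at the reactant end of the path at ωB97M-V/def2-TZVP//B3LYP-D3(BJ)/def2-SVP in the gas phase. The blind forecast of 46.0 kcal/mol for the barrier in free energy (harmonic, 1 M) above the minimum at the reactant end of the path at ωB97M-V/def2-TZVP//B3LYP-D3(BJ)/def2-SVP in the gas phase lies 0.4 kcal/mol under the calculated value and counts as a hit. The step as a whole carries a reaction energy of 16.8 kcal/mol in free energy (harmonic, 1 M) between the minima at the two ends of the path at ωB97M-V/def2-TZVP//B3LYP-D3(BJ)/def2-SVP in the gas phase.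

Among the breaking bonds, the optimised structures have C1-N6 at 1.36 Å at the reactant end of the path and C1-N6 at 1.82 Å at the transition state. The forecast of 2.15 Å for C1-N6 is 0.33 Å longer than the calculated value. The other breaking bond has N2-N9 at 1.32 Å at the reactant end of the path and N2-N9 at 2.12 Å at the transition state. The forecast of 1.95 Å for N2-N9 is 0.17 Å shorter than the calculated value. The forecast that C1-N6 would be stretched further does not hold: N2-N9 is the more stretched of the two.

Two further measures enter here, and bond orders are Wiberg bond orders in the IAO basis and charges are IAO charges, at B3LYP-D3(BJ)/def2-SVP. On the nitrogen that keeps the methyl group, the calculation sets a charge of 0.15 e on N2 at the reactant end of the path beside a charge of -0.18 e on N2 at the transition state. The departing pair starts from a charge of -0.11 e on N9 at the reactant end of the path and a charge of -0.22 e on N6. At the transition state it shows a charge of -0.06 e on N9 at the transition state and a charge of -0.07 e on N6. The ring carbon has a charge of 0.18 e on C1 at the reactant end of the path and a charge of 0.10 e on C1 at the transition state.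

How far have the bonds come at the transition state? The bond order of C1-N6 at the transition state, 0.51, is larger than that of N2-N9, 0.36. Beside them stand a bond order of 1.88 for C1-N3 at the transition state and a bond order of 2.50 for N9-N6. Of the stretching of the two breaking bonds in the imaginary mode, C1-N6 makes up 78%. Of the stretching of the two breaking bonds in the imaginary mode, N2-N9 makes up 22%. The calculation assigns a synchronicity of 0.92 at the transition state. C1-N6 has covered 62% of the way to its product bond order at the transition state, and N2-N9 has covered 73% of the way to its product bond order. On average the two breaking bonds stand at 68% of their change in bond order. The blind forecast that the transition state would be late holds: the saddle point is late.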